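The reactant `Cc1c(N)coc1O` is a five-membered ring made of one oxygen and four carbons. With labels it reads `C[c:2]1[c:6](O)o[cH:5][c:8]1N`. C6 and C5 are the two carbons joined to the ring oxygen. C6 carries a hydroxyl group, and C5 carries a hydrogen. C2, next to C6, bears a methyl group, and C8, next to C5, bears an amino group. In the product `C[C:2]1=[C:8](N)[CH:5]2O[C:6]21O` all four groups sit on the same atoms.

One new bond is drawn in the product: C6-C5 forms across the ring. C6, C5 and the ring oxygen then make a ring of three atoms, and C6, C2, C8 and C5 make a ring of four atoms that shares the new bond with it. Nothing breaks as drawn. The reacting atoms C5 and C6 at the transition state likewise form a ring of three with the bridging oxygen.

From the structures the forecaster expected a very costly closure. The forecaster reasoned that the delocalized stabilization of the five-membered ring would be given up entirely, and that the two small fused rings would place the product high above the reactant. The forecaster inferred that the transition state should look like the product. The forecaster argued that only one bond forms, and that the path should therefore have no intermediate and no hidden second phase. The hydroxyl and amino groups were thought to push electron density into the ring, and the forecaster expected them to take something off the barrier.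

The conventions come next. For what follows, charges are IAO charges and bond orders are Wiberg bond orders in the IAO basis. For the energies, unless something else is named, an energy here is an electronic energy at B3LYP-D3(BJ)/def2-SVP in the gas phase, and a barrier is counted from the minimum at the reactant end of the path.

The thing to watch along the path is the gap between C6 and C5. In the calculation, 28% into the stretch of the path in which the bonds change, the electronic energy at B3LYP-D3(BJ)/def2-SVP in the gas phase stands at 79.9 kcal/mol above the minimum at the reactant end of the path; C6-C5 is 1.93 Å long (bond order 0.38). The next question is where the top of the path stands. The calculation answers that the transition state comes at 41% of the stretch of the path in which the bonds change. On the character of the saddle point: the blind forecast that the transition state would be late does not hold: judged by how far the bond changes have come, the transition state is central.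

How high is that top? The calculation gives a barrier of 80.6 kcal/mol in electronic energy above the minimum at the reactant end of the path at B3LYP-D3(BJ)/def2-SVP in the gas phase. A second functional on the same geometries gives a barrier of 78.3 kcal/mol in electronic energy above the minimum at the reactant end of the path at ωB97M-V/def2-TZVP//B3LYP-D3(BJ)/def2-SVP in the gas phase. On the height: the blind forecast of 72.0 kcal/mol for the barrier in electronic energy above the minimum at the reactant end of the path at B3LYP-D3(BJ)/def2-SVP in the gas phase came out 8.6 kcal/mol too low.

Beyond the top, the same two carbons are followed to the product end, where the three-membered ring is to be looked at. There, 96% into the stretch of the path in which the bonds change, the electronic energy at B3LYP-D3(BJ)/def2-SVP in the gas phase stands at 66.1 kcal/mol above the minimum at the reactant end of the path; C6-C5 is 1.51 Å long (bond order 0.88). On the course of the path as a whole: the blind forecast that the path would run in one stage holds: the path runs in one stage.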